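`Br[C:5]([CH:8]=[CH2:9])=[CH2:7].FC(F)(F)[CH:2]=[O:1]>>FC(F)(F)[C@@H:2]1[CH2:7][C:5](Br)=[CH:8][CH2:9][O:1]1`

Two bonds form in this step, C7-C2 and C9-O1, and the drawing shows them closing a six-membered ring that holds one oxygen atom.

One molecule as drawn is a butadiene chain with bromine on an inner carbon, the other an aldehyde that carries a trifluoromethyl group. To name them, partner A is `[CH2:9]=[CH:8][C:5](=[CH2:7])Br`, which bears C5, C7, C8 and C9, and partner B is `[O:1]=[CH:2]C(F)(F)F`, which bears O1 and C2. In the calculation at the reactant end of the path the two partners lie side by side in one complex.

The Wiberg bond orders (IAO basis, at B3LYP-D3(BJ)/def2-SVP) of the bonds that change, each at the reactant end of the path, at the transition state and at the product end: C7-C2 0.01, 0.45, 0.97; C9-O1 0.01, 0.30, 0.96; C5-C8 1.09, 1.36, 1.87; C7-C5 1.86, 1.41, 1.02; C8-C9 1.90, 1.52, 1.01; C2-O1 1.97, 1.49, 0.98.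

C7 is the methylene end beside the carbon that bears bromine, C2 is the aldehyde carbon, C9 is the other methylene end of the chain and O1 is the aldehyde oxygen; of the bonds that form or break, C7-C2, which forms, has come furthest at the transition state, 46% of its change in bond order, and C9-O1, which forms, least, 30%. Both molecules have to bend out of their resting shapes on the way to the exo ring of six reacting atoms, and to reach its shape at the transition state partner A needs 22.6 kcal/mol of electronic energy and partner B 13.6 kcal/mol at B3LYP-D3(BJ)/def2-SVP in the gas phase: the larger part of the distortion is partner A's. Against that cost the calculation sets an electronic interaction energy of -24.9 kcal/mol between the two distorted partners at the transition state at B3LYP-D3(BJ)/def2-SVP in the gas phase.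

The IAO charges on the labelled atoms, at B3LYP-D3(BJ)/def2-SVP, in e, again at the reactant end of the path, the transition state and the product end: C7 -0.30, -0.30, -0.27; C5 -0.03, 0.01, -0.05; C8 -0.14, -0.16, -0.17; C9 -0.25, -0.13, -0.04; C2 0.22, 0.11, 0.05; O1 -0.32, -0.43, -0.38.

O1 and C2 make up the carbonyl group, with the trifluoromethyl group attached to C2, and the two largest shifts toward negative charge among the labelled atoms on the way to the transition state are O1's and C2's: 0.11 e and 0.11 e. C9 is the chain end that meets the oxygen, and on the way to the transition state C9 has become more positive by 0.12 e: the largest such shift among the labelled atoms.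

Added up over the changing bonds that end at one atom, the Wiberg orders at the reactant end of the path, at the transition state and at the product end come to: O1 (C9-O1 and C2-O1): 1.98, 1.79, 1.94, lowest at the transition state; C2 (C7-C2 and C2-O1): 1.98, 1.94, 1.95, the same within 0.10 at all three; C9 (C9-O1 and C8-C9): 1.91, 1.82, 1.97, at the transition state neither lowest nor highest by as much as 0.10.

For the ring closure of partner A and partner B the computed result is a barrier of 17.4 kcal/mol in electronic energy above the separated molecules at ωB97M-V/def2-TZVP//B3LYP-D3(BJ)/def2-SVP in the gas phase.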